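The answer opens with the bonds in the step `[CuH:1]<-1<-2(<-[CH2:4]=[CH:2]2Cc2cc(OC)c(OC(=O)/C=C/c3ccc(cc3)C(C)C)cc2)<-[P](C)(C)CCC[P]1(C)C>>[Cu:1]<-1(<-[P](CCC[P]1(C)C)(C)C)[CH2:4][CH2:2]Cc1ccc(c(c1)OC)OC(/C=C/c1ccc(cc1)C(C)C)=O`. In the drawing C2-H1 forms while Cu1-H1 and Cu1-C2 break. The drawing shows an insertion of an alkene into a copper-hydrogen bond that leaves copper on the end carbon. The moving atom is H1, which passes from Cu1 to C2, while C4 stays bonded to the metal.

What sits on the metal at the start? At the start Cu1 carries bis(dimethylphosphino)propane, a chelate whose phosphorus atoms both bond to Cu1, each with its pair of methyl groups. Besides that chelate, Cu1 carries H1 and holds the alkene C2-C4 side-on. C4 is the terminal methylene carbon, and C2 bears a methylene link to an aromatic ring with a methoxy group and an ester group. That ester holds a further carbon-carbon double bond and ends in an isopropylphenyl group.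

The drawing leaves several matters open. Which carbon of the alkene receives H1? The drawing fixed the direction of addition, the calculation did not find it, and the direction with Cu1 on C2 is not told here. Does the double bond of the ester enter the account? No other reactive group of the molecule was tried. How much of the catalytic sequence is treated? This is one step of the cycle, from a complex treated as already formed. Which electronic state applies? The complex was computed as a singlet at all three points.

The method comes next. Both energies and geometries come from OrbMol v2 (a neural network potential); the potential was trained to reproduce ωB97M-V/def2-TZVPD, and geometries and energies carry a correction from a small network, which learned at that level from related steps but from none that leave copper on the end carbon. The shape is then taken bond by bond, starting with the hydrogen on the metal. In the first minimum Cu1-H1 is 1.59 Å, at the transition state 1.62 Å. Cu1-C2 is 2.26 Å in the first minimum and 2.13 Å at the saddle point. The forming bond and the alkene carbons complete the picture: at the transition state C2-H1 is 1.63 Å, and in the first minimum C2-C4 is 1.35 Å, at the transition state 1.42 Å. In the second minimum C4 is bonded to Cu1, and C2 holds the former H1. No bond lengths are quoted for the end, as too few were checked.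

The energies come last. Barriers are counted from the starting minimum, in gas-phase electronic energy. The path from the first minimum to the transition state crosses a 10.9 kcal/mol barrier. The path was traced from one initial conformer. Counted from the start, the final form is 9.6 kcal/mol lower. Zero-point energy is not part of the electronic energies, and a hydrogen moves in this step.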